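`F/[CH:2]=[CH:9]/[CH:6]=[CH2:1].O=C1C=CC(=O)[CH:3]=[C:4]1Cl`

What can be said before any energy is known? Only what stands in the drawings, so begin there. The chlorinated quinone `O=C1C=CC(=O)[C:4](Cl)=[CH:3]1` is common to all four members. Its C4 carries the chlorine and its C3 carries a hydrogen, and each of the two is joined to a carbonyl carbon of the ring. The other partner is an open chain of four carbons, C1, C6, C9 and C2, drawn with double bonds at C1-C6 and C9-C2. C1 is a methylene end with no group on it. C2, the other end, carries the one group that varies. The varied group therefore sits directly on a reacting atom, and the chlorine sits directly on another.

Which bonds have to change? The fluoro member serves as the example: `F/[CH:2]=[CH:9]/[CH:6]=[CH2:1].O=C1C=CC(=O)[CH:3]=[C:4]1Cl>>O=C1C=CC(=O)[C@H:3]2[C@@H:2](F)[CH:9]=[CH:6][CH2:1][C@@:4]12Cl`. C1-C4 forms and C2-C3 forms, so the chain end with the group becomes bonded to the carbon with the hydrogen, and the methylene end to the carbon with the chlorine. C6-C9 rises to a double bond. C1-C6 drops to a single bond, C9-C2 drops to a single bond, and C4-C3 drops to a single bond. The reacting atoms form a ring of six atoms in every member, so ring size separates none of them.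

What differs, then? Only the group on C2. In the fluoro member, `[CH2:1]=[CH:6]/[CH:9]=[CH:2]/F`, a fluorine is bonded directly to C2. In the methyl member, `[CH2:1]=[CH:6]/[CH:9]=[CH:2]/C`, and the trifluoromethyl member, `[CH2:1]=[CH:6]/[CH:9]=[CH:2]/C(F)(F)F`, a carbon is bonded to C2, carrying three hydrogens in one and three fluorines in the other. In the bromo member, `[CH2:1]=[CH:6]/[CH:9]=[CH:2]/Br`, a bromine is bonded directly to C2. That makes two pairs as drawn, one with a halogen on C2 and one with carbon on C2.

What might that do to the climb? From the structures alone, the forecaster reasoned that the barrier would depend mainly on how easily the diene would give up electron density. The forecaster expected the methyl group to push density into the diene and to give the lowest barrier. The forecaster expected the trifluoromethyl group to pull density out and to give the highest barrier. The two halogens should fall between them. The forecaster argued that each would withdraw inductively and donate through its lone pairs. The forecaster thought that bromine would withdraw less strongly than fluorine and would keep the terminal carbon reasonably nucleophilic. Bromo should stand below fluoro.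

What does an energy mean here? The level is ωB97M-V/def2-TZVP//B3LYP-D3(BJ)/def2-SVP in the gas phase and the energies are given in electronic energy, unless something else is named; a barrier is counted from the separated molecules.

Next, the barriers themselves. The blind forecast that the barriers would rise in the order the methyl member, the bromo member, the fluoro member and the trifluoromethyl member holds as far as the calculation tells them apart: in rising order of the barrier in electronic energy above the separated molecules at ωB97M-V/def2-TZVP//B3LYP-D3(BJ)/def2-SVP in the gas phase: the methyl member, 13.2 kcal/mol; the fluoro member, 15.6 kcal/mol, and the bromo member, 16.3 kcal/mol, about the same; the trifluoromethyl member, 17.9 kcal/mol. Over the four members the calculation finds a range of 4.7 kcal/mol between the lowest and the highest value of the barrier in electronic energy above the separated molecules at ωB97M-V/def2-TZVP//B3LYP-D3(BJ)/def2-SVP in the gas phase in the series.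

A sceptic wants more than a ranking of barriers: which other quantity changes from member to member along with them? One quantity at a time, starting with the reaction energy. In rising order of the reaction energy in electronic energy between the separate, relaxed molecules of the two sides at ωB97M-V/def2-TZVP//B3LYP-D3(BJ)/def2-SVP in the gas phase: the fluoro member, -45.7 kcal/mol; the bromo member, -44.1 kcal/mol; the methyl member, -42.6 kcal/mol, and the trifluoromethyl member, -41.9 kcal/mol, about the same.

Does the reaction energy go along with the barrier here?

Among the four members, in two of the four pairs that differ in both, the lower barrier in electronic energy above the separated molecules at ωB97M-V/def2-TZVP//B3LYP-D3(BJ)/def2-SVP in the gas phase goes with the lower reaction energy between the separate, relaxed molecules of the two sides, in the other two with the higher: the two do not go one way together; in one further pair the barrier differs though the reaction energy does not.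

The next thing to inspect is the pair of forming bonds at the saddle point. Are they equal in length within a given member? Take the two members with carbon on C2. In the optimised structures, C2-C3 at the transition state of the methyl member, 2.19 Å, is shorter than C1-C4, 2.24 Å, and C2-C3 at the transition state of the trifluoromethyl member, 2.15 Å, is shorter than C1-C4, 2.29 Å. Then come the two with a halogen on C2. For these, C2-C3 at the transition state of the fluoro member, 2.16 Å, is shorter than C1-C4, 2.26 Å, and C1-C4 at the transition state of the bromo member, 2.20 Å, and C2-C3, 2.21 Å, are about the same.

Does the C1-C4 distance go along with the barrier here?

Among the four members, in two of the three pairs that differ in both, the lower barrier in electronic energy above the separated molecules at ωB97M-V/def2-TZVP//B3LYP-D3(BJ)/def2-SVP in the gas phase goes with the shorter C1-C4 distance at the transition state, in the other one with the longer: the two do not go one way together; in two further pairs the barrier differs though that distance does not.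

A second measure of the forming bonds comes from bond orders, and the bond orders are of Wiberg's kind, in the IAO basis, at B3LYP-D3(BJ)/def2-SVP. Where on the path do the saddle points lie? The transition state is early in all four members. How much of the change does that amount to? The two forming bonds have made 36% of their change in bond order on average at the transition state of the methyl member, and the two forming bonds have made 36% of their change in bond order on average at the transition state of the fluoro member. For the other two, the two forming bonds have made 37% of their change in bond order on average at the transition state of the bromo member, and the two forming bonds have made 37% of their change in bond order on average at the transition state of the trifluoromethyl member.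

Do the two bonds keep pace within a given member? C2-C3 and C1-C4 are about equally far along at the transition state of the methyl member, and C2-C3 and C1-C4 are about equally far along at the transition state of the fluoro member. At the transition state of the bromo member, C1-C4 and C2-C3 are about equally far along.

How evenly do the bonds change overall? The calculation gives a synchronicity of 0.99 at the transition state of the bromo member and a synchronicity of 0.96 at the transition state of the methyl member. The remaining two come out with a synchronicity of 0.94 at the transition state of the fluoro member and a synchronicity of 0.89 at the transition state of the trifluoromethyl member.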